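In `C/[C:1](O)=[C:3](/O)[CH:8](O)[CH:5]=O` the carbon C1 carries a methyl group and a hydroxyl group and is drawn with a double bond to C3. C3 bears a hydroxyl group of its own and is joined by a single bond to C8. C8 is a carbon with one hydrogen, one hydroxyl group and the formyl carbon C5. The reactant is thus an enediol with an aldehyde group on the neighbouring carbon. In the product `C[C:1](O)([CH:5]=O)/[C:3](O)=[CH:8]/O` the formyl group stands on C1, which now holds four substituents: the methyl group, the hydroxyl group, C5 and C3. The whole change reads `C/[C:1](O)=[C:3](/O)[CH:8](O)[CH:5]=O>>C[C:1](O)([CH:5]=O)/[C:3](O)=[CH:8]/O`.

The bonds that must change can be read off these two drawings. C8-C5 breaks and C1-C5 forms, so the formyl group passes from one end of the three-carbon unit C8, C3, C1 to the other end. C3-C1 drops to a single bond and C8-C3 rises to a double bond, so the enediol unit is moved along the chain by one carbon. One bond forms and one bond breaks, and no hydrogen changes its place. At the saddle point the reacting atoms C1, C3, C8 and C5 form a ring of four atoms.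

The saddle point and the minima on both sides of it were optimised at B3LYP-D3(BJ)/def2-SVP in the gas phase; every other level enters as a single point on those geometries. Three questions are open. How high is the barrier of this formyl shift at each of the levels? What does the dispersion term do to it? By how much does each of the other levels differ from the level of the geometries?

A convention for the energies is needed at this point: unless something else is named, an energy here is an electronic energy at B3LYP-D3(BJ)/def2-SVP in the gas phase, and a barrier is counted from the minimum at the reactant end of the path.

For the height of the saddle point, on the geometries optimised at B3LYP-D3(BJ)/def2-SVP, the saddle point's and those of the minima on both sides, the barrier in electronic energy above the minimum at the reactant end of the path in the gas phase comes to 51.8 kcal/mol at B3LYP-D3(BJ)/def2-SVP, 52.4 kcal/mol at B3LYP/def2-SVP, 54.2 kcal/mol at M06-2X/def2-TZVP and 54.9 kcal/mol at ωB97M-V/def2-TZVP.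

The reaction energy is a separate matter, as reactant and product hold the same groups in a different arrangement. The level of the geometries yields a reaction energy in electronic energy between the minima at the two ends of the path at B3LYP-D3(BJ)/def2-SVP in the gas phase that comes to 2.2 kcal/mol. Next comes a reaction energy in electronic energy between the minima at the two ends of the path at B3LYP/def2-SVP//B3LYP-D3(BJ)/def2-SVP in the gas phase that comes to 2.7 kcal/mol. A further single point has a reaction energy in electronic energy between the minima at the two ends of the path at M06-2X/def2-TZVP//B3LYP-D3(BJ)/def2-SVP in the gas phase that comes to 1.0 kcal/mol. The remaining one has a reaction energy in electronic energy between the minima at the two ends of the path at ωB97M-V/def2-TZVP//B3LYP-D3(BJ)/def2-SVP in the gas phase that comes to 0.8 kcal/mol.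

The shifts of the barrier come next, in the same order of levels. As for dispersion, at B3LYP-D3(BJ)/def2-SVP, in electronic energy, the D3(BJ) dispersion term moves the barrier, counted from the minimum at the reactant end of the path, by 0.6 kcal/mol, which counts as about the same. Going from B3LYP-D3(BJ)/def2-SVP to M06-2X/def2-TZVP//B3LYP-D3(BJ)/def2-SVP, in electronic energy in the gas phase, raises the barrier, counted from the minimum at the reactant end of the path, by 2.4 kcal/mol. Going from B3LYP-D3(BJ)/def2-SVP to ωB97M-V/def2-TZVP//B3LYP-D3(BJ)/def2-SVP, in electronic energy in the gas phase, raises the barrier, counted from the minimum at the reactant end of the path, by 3.1 kcal/mol.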